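Take the reaction `[CH2:7]=[S+:9][O-:5].C[C:1]#[C:8]c1ncco1>>C[C:1]1=[C:8](c2ncco2)[O:5][S:9][CH2:7]1` and ask which bonds have to be made: C7-C1 and O5-C8 form. And which have to be broken? No bond between two labelled atoms comes apart: C7-S9 drops to a single bond, and C1-C8, a triple bond on the left, stands as a double bond on the right. The step drawn here, read from left to right, is a 1,3-dipolar cycloaddition of a sulfine (a thiocarbonyl oxide) to an alkyne.

What are you looking at on the left? The sulfine is a chain of three heavy atoms, with S9 in the middle: the methylene carbon C7 is doubly bonded to S9, and O5 is singly bonded to S9. As drawn, S9 carries a formal positive charge and O5 a formal negative charge. C7 bears two hydrogens. The alkyne offers two carbons, C1 and C8, and they carry different groups. C1 bears a methyl group. C8 bears an oxazole ring, a ring of five atoms with one oxygen and one nitrogen, attached through the carbon that stands between those two heteroatoms.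

Which end of the sulfine meets which end of the alkyne? C7 goes to C1, the carbon with the methyl group, and O5 goes to C8, the carbon with the oxazole ring. S9 stands between C7 and O5 on both sides of the arrow.

What is new on the right? A new ring of five atoms, made of C1, C8, O5, S9 and C7, holds the double bond between C1 and C8, and the formal charges are gone. At the saddle point, the reacting atoms form a ring of five atoms.

On geometries from B3LYP-D3(BJ)/def2-SVP throughout: electronic energies in the gas phase, with barriers from the complex of the two partners. At B3LYP-D3(BJ)/def2-SVP this step's barrier is 18.7 kcal/mol, at B3LYP-D3(BJ)/def2-TZVP 22.0 kcal/mol: a move by +3.3 kcal/mol. Over 40 steps of the class, computed alike, that change has a median of +4.8 kcal/mol; its middle eight tenths run from +3.3 kcal/mol to +5.7 kcal/mol: this step lies at the lower edge of that span. The barrier at B3LYP-D3(BJ)/def2-SVP with the class's median added came within 1.5 kcal/mol of the barrier at B3LYP-D3(BJ)/def2-TZVP in eight of ten or more of these steps: allow for as much on a next step of the class. This step's own sum, 23.5 kcal/mol, misses its barrier at B3LYP-D3(BJ)/def2-TZVP by 1.5 kcal/mol: within the allowance.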